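Notes to self on one cycloaddition step, forecast against calculation. The forecaster thought at once of a cycloaddition in which a three-atom partner adds across a carbon-carbon double bond to close a ring. It reasoned that both new bonds would be made in one transition state.

What the drawing itself says: partner A is `[CH:4]#[N+:9][NH-:8]`, which bears C4, N8 and N9, and partner B is `[CH2:5]=[C:7](C)CC`, which bears C5 and C7. The whole step is `[CH:4]#[N+:9][NH-:8].CC[C:7](C)=[CH2:5]>>CC[C@:7]1(C)[CH:4]=[N:9][NH:8][CH2:5]1`. C4-C7 forms and N8-C5 forms, and the product `CC[C@:7]1(C)[CH:4]=[N:9][NH:8][CH2:5]1` is a five-membered ring. C7 is the alkene carbon that carries the methyl and the ethyl group. C5 is the methylene end.

On the barrier, the forecaster reasoned that the carbon end of the three-atom partner would normally go for the unsubstituted alkene carbon. Here it would have to approach the doubly alkylated carbon. The forecaster argued that this carbon would rather bear positive character in a polarized transition state, and it reasoned that the mismatch should push the barrier above that of a parent dipole with a bare alkene. It also assumed that counting from the complex would mean the price of bringing the partners into a cyclic arrangement was already partly paid. That is how it arrived at its guessed barrier.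

On geometry, the forecaster thought that the carbon-carbon bond would by nature run further along but that the alkyl groups would oppose this. The two forming bonds should then be fairly balanced, with the carbon-carbon distance expected to be slightly the longer one. On position, the forecaster reasoned that the reaction would release free energy and that the pi systems would remain largely intact at the saddle point, so the transition state should lie early.

Now the calculation, geometry before energy. The reacting atoms form a ring of five atoms at the saddle point, which has a single imaginary frequency of 394i cm-1. The optimised saddle point has a C4-C7 distance of 2.29 Å at the transition state. For this carbon-carbon contact, the forecast of 2.33 Å for C4-C7 was 0.04 Å too long, which counts as a hit. The other contact of the ring comes out as an N8-C5 distance of 2.41 Å. The forecast of 2.27 Å for N8-C5 was 0.14 Å too short, which counts as a hit. The guess that the carbon-carbon distance would be slightly the longer one did not hold, though: C4-C7 is shorter than N8-C5 at the saddle point. For reference, the finished ring has a C4-C7 distance of 1.52 Å at the product end of the path and an N8-C5 distance of 1.47 Å.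

Convention for the energies, noted once: what follows is free energy (harmonic, 1 atm) at ωB97M-V/def2-TZVP on geometries from B3LYP-D3(BJ)/def2-SVP in the gas phase wherever nothing else is named, with each barrier counted from the complex of the two partners. Computed for this step is a barrier of 18.7 kcal/mol in free energy (harmonic, 1 atm) above the complex of the two partners at ωB97M-V/def2-TZVP//B3LYP-D3(BJ)/def2-SVP in the gas phase. As to that height, the blind forecast of 20.0 kcal/mol for the barrier in free energy (harmonic, 1 atm) above the complex of the two partners at ωB97M-V/def2-TZVP//B3LYP-D3(BJ)/def2-SVP in the gas phase was 1.3 kcal/mol too high, which counts as a hit. Across the whole step the ring closure comes with a -52.1 kcal/mol reaction energy in free energy (harmonic, 1 atm) between the minima at the two ends of the path at ωB97M-V/def2-TZVP//B3LYP-D3(BJ)/def2-SVP in the gas phase.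

Next question: how far have the bonds come at the saddle point? A word on definitions: the bond orders are of Wiberg's kind, in the IAO basis and the charges are IAO charges, at B3LYP-D3(BJ)/def2-SVP. For the new bonds, the bond order of C4-C7 at the transition state, 0.26, and that of N8-C5, 0.24, are about the same. The old pi framework shows a C4-N9 bond order of 2.12 at the transition state, a C7-C5 bond order of 1.64 and an N9-N8 bond order of 1.47. In terms of progress, the two forming bonds have made 25% of their change in bond order on average. Regarding where the saddle point sits on the path, the blind forecast that the transition state would be early holds: the transition state is early.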